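`CC(C)[C@H:6](C)[CH2:3][N+:1](C)(C)[O-:9]`

Two methyl groups and an oxygen, O9, sit on the nitrogen N1 in the reaction as drawn, `CC(C)[C@H:6](C)[CH2:3][N+:1](C)(C)[O-:9]>>CC(C)[C:6](C)=[CH2:3].C[N:1](C)[OH:9]`.

As drawn, from left to right, this step is a Cope elimination.

What stands on the left? One molecule, `CC(C)[C@H:6](C)[CH2:3][N+:1](C)(C)[O-:9]`, an amine oxide with a formal positive charge on N1 and a formal negative charge on O9. The methylene carbon C3 joins N1 to C6. C6 is a stereocentre, bearing H6, a methyl group and an isopropyl group. The atoms O9, N1, C3, C6 and H6 form an unbroken chain, with O9 at one end and H6 at the other.

What stands on the right? Two molecules. One is the alkene `[CH2:3]=[C:6](C)C(C)C`, with C3 as its methylene end. The other is the hydroxylamine `C[N:1](C)[OH:9]`, with two methyl groups on N1 and a hydroxyl group made of O9 and the former H6.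

Which bonds are gone, and which is new? H6-C6 breaks, and C3-N1 breaks. H6-O9 is the new bond. C6-C3 rises to a double bond.

What has become of the marks on the reacting atoms? Neither N1 nor O9 carries a formal charge on the right. C6 has three neighbours there and is no longer a stereocentre.

Each reaction energy is the difference between the separate, relaxed molecules of the two sides: what the product side has, less what the reactant side has; the level is B3LYP-D3(BJ)/def2-SVP in the gas phase, for geometries and harmonic frequencies too; throughout this class one molecule becomes two. This step has an electronic reaction energy of 3.3 kcal/mol; with zero-point energy it stands at -1.0 kcal/mol: a correction of -4.3 kcal/mol. Zero-point energy is what vibrations hold even at absolute zero; two molecules made from one have fewer vibrations together than the one had. Over 8,144 computed steps of every class in which one molecule becomes two (up to 24 non-hydrogen atoms), the middle one of the corrections is -3.8 kcal/mol; four in five stay between -5.0 kcal/mol and -2.4 kcal/mol; for any such step of a class not counted here: take 3.8 kcal/mol off its electronic reaction energy; margin 1.4 kcal/mol. The 66 steps counted for this class have their median correction at -4.0 kcal/mol, and four in five of the corrections lie between -4.3 kcal/mol and -3.6 kcal/mol; the step told here stands at the lower end of that range. For a further step of the class: take 4.0 kcal/mol off its electronic reaction energy to obtain the one with zero-point energy; margin 0.4 kcal/mol, as far as that range reaches from the median; a margin here is on the correction alone, not on the reaction energy's own accuracy. On this step, by the count of molecules alone, 3.3 kcal/mol less 3.8 kcal/mol gives -0.5 kcal/mol, 0.5 kcal/mol from the computed -1.0 kcal/mol: inside the count's margin of 1.4 kcal/mol. The class's rule on this step: 3.3 kcal/mol less 4.0 kcal/mol gives -0.7 kcal/mol, 0.3 kcal/mol from the computed -1.0 kcal/mol, inside the class's margin of 0.4 kcal/mol; here the class's rule comes nearer.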